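`C=C/[CH:2]=[CH:3]\[CH:8]=[CH:4]/[CH2:5]C1CCC1>>C=C[CH2:2]/[CH:3]=[CH:8]\[CH:4]=[CH:5]\C1CCC1`

`C=C/[CH:2]=[CH:3]\[CH:8]=[CH:4]/[CH2:5]C(N)=O>>C=C[CH2:2]/[CH:3]=[CH:8]\[CH:4]=[CH:5]\C(N)=O`

The pair shown is made of two reactions of a single class: each time, from left to right as drawn, a [1,5]-sigmatropic hydrogen shift.

In the cyclobutyl member and the carbamoyl member alike, an open chain of seven carbons runs from a terminal vinyl group through C2, C3, C8 and C4 to C5. On the left-hand side of each reaction, double bonds join C2 to C3 and C8 to C4, and C5 is a saturated carbon that carries H5, a second hydrogen and the varied group. On the right-hand side, the former H5 is bonded to C2, now a saturated carbon with two hydrogens, placed between the vinyl group and C3. In both members, H5-C2 is the new bond and H5-C5 is lost. C3-C2 drops to a single bond and C4-C8 drops to a single bond; C8-C3 rises to a double bond and C5-C4 rises to a double bond. The one group changed from member to member is the substituent on C5: a four-membered carbon ring, joined through one ring carbon, in the cyclobutyl member, and a carbamoyl group, joined through its carbonyl carbon, in the carbamoyl member. That group stands directly on C5, an atom whose bonds change: on the left on the carbon that holds H5, on the right at one end of the double bond C5-C4, four bonds from C2.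

The structures of reactants and products were optimised once, at B3LYP-D3(BJ)/def2-SVP, and both levels use them; for both members the reaction energy is taken between the reactant and the product, each at its lowest located minimum, right-hand side less left-hand side; a difference of 1.0 kcal/mol or less is too close to call; above that, the lower reaction energy is the more negative or less positive one; the reaction energies compared are electronic ones, for the gas phase. For the reaction energy at B3LYP-D3(BJ)/def2-SVP the calculation returns 4.9 kcal/mol for the cyclobutyl member and 3.3 kcal/mol for the carbamoyl member; the carbamoyl member's reaction energy is the lower of the two, by 1.6 kcal/mol. The cyclobutyl member has a reaction energy of 2.6 kcal/mol at ωB97M-V/def2-TZVP, the carbamoyl member one of 2.0 kcal/mol; the two differ by 0.6 kcal/mol: too close to call. Subtracting the cyclobutyl member's reaction energy from the carbamoyl member's gives the energy of a formal exchange: the carbamoyl member's reaction forwards, the cyclobutyl member's backwards. As the level changes, the cyclobutyl member's reaction energy shifts by -2.3 kcal/mol, the carbamoyl member's by -1.3 kcal/mol; that takes the difference from -1.6 kcal/mol to -0.6 kcal/mol: a change of 1.0 kcal/mol. For this class the count runs over 243 pairs, which draw on 139 reactions: 0.7 kcal/mol is the median size of a difference's change, 1.9 kcal/mol that of a reaction energy's shift; in eight pairs out of ten the change is 1.9 kcal/mol or less; 143 pairs can be ranked at B3LYP-D3(BJ)/def2-SVP, and at ωB97M-V/def2-TZVP the ranking is unchanged in 106, reversed in none and lost, as too close, in 37; this pair was itself counted for the class. On a further pair from this class, the difference at ωB97M-V/def2-TZVP can be put equal to the one at B3LYP-D3(BJ)/def2-SVP, a rule that is off by 1.9 kcal/mol or less eight times out of ten; the ranking is kept in 106 of 143 ranked pairs; a difference changes by 0.7 kcal/mol in the median, a reaction energy on its own shifts by 1.9 kcal/mol: at least twice as much; whether either level is right in itself, these counts do not say. This pair's own difference changes by 1.0 kcal/mol between the two settings, within the rule's 1.9 kcal/mol; the ranking that can be given at B3LYP-D3(BJ)/def2-SVP, with the carbamoyl member lower, is too close to call at ωB97M-V/def2-TZVP.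

How often such an estimate holds was counted on some computed cases of the class; for further cases it may hold less often.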